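`CCCC[C@:2]1([Cl:5])[N:4]=[N:8]1`

Two bonds have to break in this step, C2-N4 and C2-N8, and you can see both in `CCCC[C@:2]1([Cl:5])[N:4]=[N:8]1>>CCCC[C:2][Cl:5].[N:4]#[N:8]`. Does any bond have to form? As drawn, none does. The step drawn here, read from left to right, is a loss of dinitrogen from a diazirine to a carbene.

Now read the left-hand structure with me. C2, N4 and N8 make a three-membered ring, and N4 and N8 are joined by a double bond inside that ring. C2 is the ring's carbon, and it also carries the chlorine Cl5 and a butyl chain. On the right, N4 and N8 stand as a molecule of their own, joined by a triple bond, while C2 keeps just the chlorine and the chain. What is open? Do the two carbon-nitrogen bonds stretch alike on the way to the transition state? How far has each one gone when you get there? And what does the step cost?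

Start with the reactant, which has a C2-N4 distance of 1.45 Å at the reactant end of the path and a C2-N8 distance of 1.45 Å. Now go to the saddle point, where the optimised structure has C2-N4 at 1.76 Å and C2-N8 at 2.07 Å at the transition state.

What about the bond orders? The charges are IAO charges and the bond orders are of Wiberg's kind, in the IAO basis, at B3LYP-D3(BJ)/def2-SVP. The bond order of C2-N8 at the transition state, 0.51, is smaller than that of C2-N4, 0.64. As for how far each has come, C2-N4 has covered 34% of the way to its product bond order at the transition state, and C2-N8 has covered 47% of the way to its product bond order. Turn to the nitrogen pair and to the chlorine: the saddle point has N4-N8 with a bond order of 2.40 and C2-Cl5 with a bond order of 1.14.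

And what happens to the charge on the ring carbon? The reactant has a charge of 0.16 e on C2 at the reactant end of the path, and the saddle point has a charge of -0.05 e on C2 at the transition state.

What motion carries the molecule across? The saddle point has a single imaginary frequency of 512i cm-1. Divide that mode between the two bonds: C2-N4 makes up 42% of the stretching of the two breaking bonds in the imaginary mode, and C2-N8 makes up 58% of the stretching of the two breaking bonds in the imaginary mode.

Where does this point lie between reactant and product? On average the two breaking bonds stand at 40% of their change in bond order at the transition state, and this is a central transition state. How many stages does the path take? The path runs in one stage.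

Only now ask how high the climb is. Energies are given in electronic energy at ωB97M-V/def2-TZVP//B3LYP-D3(BJ)/def2-SVP in the gas phase, unless something else is named, and a barrier is counted from the minimum at the reactant end of the path. The calculation gives a barrier of 35.0 kcal/mol in electronic energy above the minimum at the reactant end of the path at ωB97M-V/def2-TZVP//B3LYP-D3(BJ)/def2-SVP in the gas phase. And where does the step end? The path closes on a reaction energy in electronic energy between the minima at the two ends of the path at ωB97M-V/def2-TZVP//B3LYP-D3(BJ)/def2-SVP in the gas phase that comes to 7.7 kcal/mol.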